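How high is the barrier of the step below, and what number does each level of theory give for one and the same saddle point?

The reaction as drawn is `C/[N:8]=[C:9](C)/[CH:2]=[C:3](/c1ccccn1)[CH3:5]>>C[NH:8]/[C:9](C)=[CH:2]\[C:3](c1ccccn1)=[CH2:5]`. In the reactant, N8 carries a methyl group and is double-bonded to C9, which bears a methyl group of its own. C9 is joined to C2, a carbon with one hydrogen, and C2 is double-bonded to C3. C3 bears a pyridine ring, attached through the ring carbon next to the ring nitrogen, and the methyl group C5, which holds H5. The atoms C5, C3, C2, C9 and N8 make up a chain, with the hydrogen H5 at one end and the nitrogen at the other. Comparing the two sides of the arrow, H5-N8 forms and H5-C5 breaks. In the drawing, C5-C3 rises to a double bond, as does C2-C9, while C3-C2 drops to a single bond, as does C9-N8. The pyridine ring is drawn alike on both sides.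

As drawn, from left to right, this step is a [1,5] sigmatropic shift of hydrogen from a methyl group, cis to the imine carbon and facing the lone pair of nitrogen, to the nitrogen of a 1-azadiene, giving a dienamine.

How high is the saddle point between these two structures? What happens to that number when the energy is taken by other methods on the same geometries? Where does the step end, relative to its start?

Every energy needs its convention. The setting, unless another is named: electronic energy, ωB97M-V/def2-TZVP//B3LYP-D3(BJ)/def2-SVP, the gas phase, with a barrier measured from the reactant at its lowest located minimum.

The step has a barrier that comes to 26.7 kcal/mol in electronic energy above the reactant at its lowest located minimum at ωB97M-V/def2-TZVP//B3LYP-D3(BJ)/def2-SVP in the gas phase. The same saddle point carries other numbers as well: on the geometries optimised at B3LYP-D3(BJ)/def2-SVP, the saddle point's and those of the minima on both sides, the barrier in electronic energy above the reactant at its lowest located minimum in the gas phase comes to 23.2 kcal/mol at B3LYP-D3(BJ)/def2-SVP, 27.0 kcal/mol at B3LYP/6-31G(d), 26.5 kcal/mol at B3LYP-D3(BJ)/6-31G(d), 25.7 kcal/mol at M06-2X/6-311+G(d,p) and 26.7 kcal/mol at ωB97M-V/def2-TZVP.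

The next matter is the distance of each number from the one that belongs to the optimisation itself. Taken one at a time, from B3LYP-D3(BJ)/def2-SVP to B3LYP/6-31G(d)//B3LYP-D3(BJ)/def2-SVP the barrier, counted from the reactant at its lowest located minimum, rises by 3.8 kcal/mol; both barriers are in electronic energy in the gas phase. In the same way, from B3LYP-D3(BJ)/def2-SVP to B3LYP-D3(BJ)/6-31G(d)//B3LYP-D3(BJ)/def2-SVP the barrier, counted from the reactant at its lowest located minimum, rises by 3.3 kcal/mol; both barriers are in electronic energy in the gas phase. Likewise, from B3LYP-D3(BJ)/def2-SVP to M06-2X/6-311+G(d,p)//B3LYP-D3(BJ)/def2-SVP the barrier, counted from the reactant at its lowest located minimum, rises by 2.5 kcal/mol; both barriers are in electronic energy in the gas phase.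

Where does the step lead?

The step has a reaction energy of 2.7 kcal/mol in electronic energy between the minima at the two ends of the path at ωB97M-V/def2-TZVP//B3LYP-D3(BJ)/def2-SVP in the gas phase.

The path shows a reaction energy of 2.9 kcal/mol in electronic energy between the minima at the two ends of the path at B3LYP-D3(BJ)/def2-SVP in the gas phase.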